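The bond to be made in `C[C:4](=[CH2:3])[CH-:2][N+:1](C(F)(F)F)=[CH2:5]>>C[C:4]1=[CH:2][N:1](C(F)(F)F)[CH2:5][CH2:3]1` is C5-C3, between the two methylene ends of the reactant, and none has to be broken. The reactant is neutral overall and open-chained, with five atoms in a row from C5 through N1, C2 and C4 to C3. It carries two formal charges, positive on N1 and negative on C2. N1 is double-bonded to C5 and bears a trifluoromethyl group as its third substituent. C2 bears one hydrogen and stands between N1 and C4. C4 bears a methyl group and is double-bonded to C3. Neither C5 nor C3 carries anything beyond its two hydrogens. With the chain closed at its two ends, N1-C5 drops to a single bond in the same step, C4-C3 drops to a single bond, and C2-C4 rises to a double bond. The product is a neutral ring of five atoms, four carbons and one nitrogen. In it, N1 and C2 are uncharged, and C5 and C3 are ring methylene groups joined to each other.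

49 reactions that we have computed ourselves make up a card (the numbers of one class's reactions, counted together) of this reaction's class: each is, as drawn, a 1,5-electrocyclisation of a C-vinyl azomethine ylide; all of them start from an N-methyl azomethine ylide with a CH2 end and a 1-substituted vinyl group on its other carbon, or an azomethine ylide with a CH2 end and a prop-1-en-2-yl group on its other carbon and a carbon group on nitrogen. Energies are electronic energies at ωB97M-V/def2-TZVP//B3LYP-D3(BJ)/def2-SVP in the gas phase; a barrier counts from the minimum at the reactant end of the path. On the card the middle eight tenths of the barriers run from 7.5 kcal/mol to 10.5 kcal/mol, around a median of 8.8 kcal/mol. With each member left out in turn, the median of the others misses its barrier by 1.0 kcal/mol on the mean and comes within two kcal/mol for 88% of them. The estimate for this reaction is 8.8 kcal/mol: the median of the members beside it. 4.8 kcal/mol is the barrier from this reaction's own calculation. Against the card's middle eight tenths this barrier lies under the span's lower end. The estimate missed by 4.0 kcal/mol, too high; that is larger than the card's mean error of 1.0 kcal/mol. At the saddle point, in eight of ten of the card's reactions C5-C3 measures between 2.43 Å and 2.54 Å; the card's estimate is 2.50 Å, the calculated length 2.59 Å.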